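Take the step as drawn and look at what sits on and next to its reacting atoms: `O=c1o[cH:9][cH:7][cH:4][cH:5]1.C[C:2](C=O)=[CH2:1]>>C[C@@:2]1(C=O)[C@H:9]2OC(=O)[C@H:5]([CH:4]=[CH:7]2)[CH2:1]1`. As drawn, from left to right, this step is a Diels-Alder reaction of a 2-pyrone with an alkene.

What stands on the left side? You have two molecules. The pyrone `O=c1[cH:5][cH:4][cH:7][cH:9]o1` is a six-membered ring holding one oxygen atom, with a carbonyl group on the ring carbon next to that oxygen. And its partner? The alkene `[CH2:1]=[C:2](C)C=O` carries a methyl group and a formyl group on C2, while C1 is a bare methylene end. Which pyrone carbons react? C9 is bonded to the ring oxygen, and C5 is bonded to the carbon of the ring carbonyl group. C4 and C7 lie between them.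

What stands on the right side? You now have one molecule, the bicyclic lactone `C[C@:2]1(C=O)[CH2:1][C@H:5]2[CH:4]=[CH:7][C@@H:9]1OC2=O`. Two bonds are new: C5-C1 forms, and C9-C2 forms. What is gone? C1-C2 drops to a single bond, C7-C9 drops to a single bond, and C5-C4 drops to a single bond, while C4-C7 rises to a double bond. The ring oxygen and the carbonyl carbon now bridge C9 and C5. C2 is bonded to four carbons, and C5 and C9 each carry one hydrogen.

By reaction energy is meant the difference between the separate, relaxed molecules of the two sides; the comparison is of electronic energies in the gas phase; both levels are run on one set of geometries, from B3LYP-D3(BJ)/def2-SVP. From B3LYP-D3(BJ)/def2-SVP to B3LYP-D3(BJ)/def2-TZVP this step's reaction energy goes from -20.4 kcal/mol to -13.5 kcal/mol; the shift is +6.9 kcal/mol. Among the 317 steps counted for this class, shifts run from +6.2 kcal/mol to +8.4 kcal/mol in eight cases of ten, with a median of +7.0 kcal/mol; among those counted, this step lies inside that span. Given a further step of the class, the class's rule gives that step's reaction energy at B3LYP-D3(BJ)/def2-TZVP as the one at B3LYP-D3(BJ)/def2-SVP plus 7.0 kcal/mol, allowing 1.4 kcal/mol, as far as that span reaches from the median; that margin is on the change of level alone. Worked on this step, -20.4 kcal/mol plus 7.0 kcal/mol makes -13.4 kcal/mol, where B3LYP-D3(BJ)/def2-TZVP gives -13.5 kcal/mol, 0.1 kcal/mol away, inside the margin. This step's reaction energy is better taken from ωB97M-V/def2-TZVP, which on the same geometries gives -25.9 kcal/mol.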